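A: Look at the drawing first: `C(CC[C@@]1(C[C@H](CC)[C@H](O1)[CH:3]O)CC)CC.C(=O)([CH:6]=[CH2:4])OC>>O1[C@@](CC)(C[C@H](CC)[C@H]1[C@@H:3](O)[CH2:4][CH:6]C(=O)OC)CCCCC`. C3 bears a hydroxyl group and a ring carbon that is bonded to the ring oxygen. C4 is the methylene end of the methyl acrylate, and C6 carries the ester group.

B: Which bonds change?

A: C3-C4 forms, and C4-C6 falls to a single bond. The step is an addition of a carbon radical to an alkene that bears an acceptor group.

B: What would one expect from the structures alone?

A: The forecaster reasoned that the hydroxyl lone pair would make the radical strongly nucleophilic and that the ester group would lower the alkene's acceptor orbital. The forecaster expected a clearly exothermic step and an early transition state with a long forming bond.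

B: And the barrier?

A: The forecaster pictured the partners held together by dispersion and by a contact between the hydroxyl group and the carbonyl oxygen. It expected part of that binding to be lost at the saddle point. That loss should make the barrier larger than one counted from separated species.

B: So to the transition state. How long is the forming bond?

A: The computed saddle point has C3-C4 of length 2.32 Å in the transition structure. The forecast of 2.32 Å for C3-C4 is exactly the calculated value.

B: And C4-C6?

A: The three structures show C4-C6 measuring 1.33 Å at the reactant end of the path, C4-C6 at 1.35 Å in the transition structure and C4-C6 at 1.48 Å at the product end of the path.

B: What is the barrier?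

A: The origin of both geometries and energies is OrbMol v2, a neural network potential. The measure is gas-phase electronic energy, from the two partners' complex. The step faces a 6.4 kcal/mol barrier. The blind guess of 7.0 kcal/mol for the barrier lies 0.6 kcal/mol over the calculated value. One conformer and arrangement of the partners was followed, and a lower one may exist.

B: And the energy of the product side?

A: The calculation also gives a reaction energy that comes to -21.0 kcal/mol between the path's two minima. The potential was trained to match ωB97M-V/def2-TZVPD. Not drawn is a hydrogen bond at the start, from a hydroxyl hydrogen of the substrate to a carbonyl oxygen of the methyl acrylate.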